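A: What does this step do to its atoms, and how far does its barrier move from one kind of calculation to the other?

B: Read the groups off the drawing, `C[C:6]#[N+:5][CH2-:4].C/[N:7]=[CH:8]/CCC#N>>C[C:6]1=[N:5][CH2:4][N:7](C)[C@H:8]1CCC#N`: a methyl group sits on C6, two hydrogens on C4, a methyl group on N7, and on C8 one hydrogen and a chain of two methylene units ending in a cyano group. As drawn, from left to right, this step is a 1,3-dipolar cycloaddition of a nitrile ylide to an imine.

Take the ylide, `[CH2-:4][N+:5]#[C:6]C`, atom by atom: C6 is triply bonded to N5, which carries a formal plus charge, and N5 is joined to C4, which carries a formal minus charge. In the imine, `C/[N:7]=[CH:8]/CCC#N`, C8 is doubly bonded to N7. Two bonds form: C6-C8 joins the carbon end of the triple bond to the imine carbon, and C4-N7 joins the methylene end of the ylide to the imine nitrogen. C8-N7 drops to a single bond. The product, `C[C:6]1=[N:5][CH2:4][N:7](C)[C@H:8]1CCC#N`, has a new five-membered ring with a double bond between C6 and N5 and no formal charges; C4 is now a ring methylene between two nitrogens, and C8 is a stereocentre.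

Geometries from B3LYP-D3(BJ)/def2-SVP; on them electronic energies in the gas phase, barriers from the separated molecules. From B3LYP-D3(BJ)/def2-SVP to ωB97M-V/def2-TZVP this step's barrier goes from 3.3 kcal/mol to 5.3 kcal/mol: by +2.0 kcal/mol. That move has a median of +2.3 kcal/mol in its class (30 steps computed alike) and runs from +1.9 kcal/mol to +2.9 kcal/mol in eight of ten: this step lies inside that span. What carries over to a next step computed alike is the barrier at B3LYP-D3(BJ)/def2-SVP plus the class's median, with an allowance of 0.6 kcal/mol, as an estimate of the barrier at ωB97M-V/def2-TZVP: it held in eight of ten or more of these steps. Taken as it is, this step's barrier at B3LYP-D3(BJ)/def2-SVP misses the one at ωB97M-V/def2-TZVP by 2.0 kcal/mol; with the median added the sum reads 5.6 kcal/mol and misses by 0.3 kcal/mol: within the allowance. This step is one of the 30 steps counted.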